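In the ylide `[CH2-:9]/[N+:5](C)=[CH:7]\C#N` the central nitrogen N5 carries a methyl group and is flanked by two carbon ends. C9 is an unsubstituted methylene carbon with the formal negative charge, and C7 bears a cyano group. In the alkene `C/[CH:4]=[CH:3]/[N+](=O)[O-]` C3 bears the nitro group and C4 a methyl group. Joining the two partners as in `C/[N+:5]([CH2-:9])=[CH:7]/C#N.C/[CH:4]=[CH:3]/[N+](=O)[O-]>>C[N:5]1[CH2:9][C@H:3]([N+](=O)[O-])[C@@H:4](C)[C@H:7]1C#N` requires two new bonds: C7-C4 forms and C9-C3 forms. The product `C[C@H]1[C@@H](C#N)N(C)C[C@@H]1[N+](=O)[O-]` is a five-membered ring made of one nitrogen and four carbons. The transition state has the endo shape.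

From the structures alone, a forecaster reasoned that the methylene end of the ylide should be its stronger donor site. It reasoned that the methyl-bearing carbon of the alkene should be the strongest acceptor site. The forecaster thought that the pairing drawn here would therefore leave the best matching unused. The cyano group was expected to spread the ylide's charge and make the dipole less reactive, which should push the barrier up. The methyl group on the alkene was expected to hinder the approach of the cyano-bearing carbon. The forecaster concluded that the climb from the free partners would be positive. For the overall energy the forecaster argued that trading two pi bonds for two sigma bonds in an unstressed ring should release energy, and that the lost delocalisation of the ylide and of the nitroalkene would trim the release.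

A convention comes ahead of any energy: the level is ωB97M-V/def2-TZVP//B3LYP-D3(BJ)/def2-SVP in the gas phase and the energies are given in electronic energy, unless something else is named; a barrier is counted from the separated molecules. At the saddle point the calculation finds a -4.4 kcal/mol barrier in electronic energy above the separated molecules at ωB97M-V/def2-TZVP//B3LYP-D3(BJ)/def2-SVP in the gas phase. The blind forecast of 9.0 kcal/mol for the barrier in electronic energy above the separated molecules at ωB97M-V/def2-TZVP//B3LYP-D3(BJ)/def2-SVP in the gas phase was 13.4 kcal/mol too high. Across the whole step the computed result is a reaction energy of -64.2 kcal/mol in electronic energy between the separate, relaxed molecules of the two sides at ωB97M-V/def2-TZVP//B3LYP-D3(BJ)/def2-SVP in the gas phase. As to the energy of reaction, the blind forecast of -40.0 kcal/mol for the reaction energy in electronic energy between the separate, relaxed molecules of the two sides at ωB97M-V/def2-TZVP//B3LYP-D3(BJ)/def2-SVP in the gas phase was 24.2 kcal/mol too high.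

The same saddle point carries other values when the same geometries are evaluated with other methods: the barrier in electronic energy above the separated molecules in the gas phase, always with the saddle point and the minima on both sides as optimised at B3LYP-D3(BJ)/def2-SVP, comes to -8.1 kcal/mol at B3LYP-D3(BJ)/def2-SVP, -3.9 kcal/mol at B3LYP-D3(BJ)/def2-TZVP, -4.8 kcal/mol at M06-2X/def2-TZVP, -2.0 kcal/mol at ωB97X-D/def2-TZVP and -4.4 kcal/mol at ωB97M-V/def2-TZVP. Each of these can be set against the geometry's own method. With the basis set alone exchanged, going from B3LYP-D3(BJ)/def2-SVP to B3LYP-D3(BJ)/def2-TZVP//B3LYP-D3(BJ)/def2-SVP, in electronic energy in the gas phase, raises the barrier, counted from the separated molecules, by 4.3 kcal/mol. For a second functional, going from B3LYP-D3(BJ)/def2-SVP to M06-2X/def2-TZVP//B3LYP-D3(BJ)/def2-SVP, in electronic energy in the gas phase, raises the barrier, counted from the separated molecules, by 3.3 kcal/mol. For a third, going from B3LYP-D3(BJ)/def2-SVP to ωB97X-D/def2-TZVP//B3LYP-D3(BJ)/def2-SVP, in electronic energy in the gas phase, raises the barrier, counted from the separated molecules, by 6.1 kcal/mol. The medium is the remaining setting. Going from the gas phase to a conductor-like polarizable continuum model of toluene at B3LYP-D3(BJ)/def2-SVP, in electronic energy, raises the barrier, counted from the separated molecules, by 1.7 kcal/mol. Going from the gas phase to a conductor-like polarizable continuum model of acetonitrile at B3LYP-D3(BJ)/def2-SVP, in electronic energy, raises the barrier, counted from the separated molecules, by 3.3 kcal/mol.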